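`C[C:5](=O)[CH:4](C)/[C:1](C)=[CH:2]\O`

An acetyl group, a methyl group and one hydrogen sit on C4 of the reactant `C[C:5](=O)[CH:4](C)/[C:1](C)=[CH:2]\O`. C5 is the carbonyl carbon of that acetyl group: it bears a methyl group and the carbonyl oxygen and is bonded to C4. Next to C4 stands C1, which bears a methyl group and carries the double bond to C2. C2 bears one hydrogen and a hydroxyl group. The molecule is an enol with a ketone carbonyl two bonds from C1. The step leads from this enol to `C[C:5](=O)[C:1]1(C)[CH:2](O)[CH:4]1C`. Its class: steps of two public data sets, computed anew, in which bonds between the same elements form, break and change their order in the same pattern.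

Which bonds change in that step? Two bonds form, C4-C2 and C5-C1, and C4-C5 breaks. C1-C2 drops to a single bond. In the reactant C4 and C2 share the neighbour C1, and C5 and C1 share the neighbour C4, so each new bond joins two atoms that have one atom between them as drawn.

Which groups keep their place? The three methyl groups stand on C5, C4 and C1 at both ends of the step. The hydroxyl group stays on C2, the hydrogens on C2 and C4 stay where they are, and the carbonyl oxygen stays double-bonded to C5.

What is new in the product? It has a three-membered ring of C1, C2 and C4, all carbon. C1 now bears the acetyl group beside its methyl group.

What shape do the reacting atoms take between the two structures? At the saddle point they form a ring of four atoms.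

On geometries from B3LYP-D3(BJ)/def2-SVP throughout: electronic energies in the gas phase, with barriers from the minimum at the reactant end of the path.

At M06-2X/def2-TZVP this step's barrier is 74.9 kcal/mol, at ωB97M-V/def2-TZVP 76.0 kcal/mol: a move by +1.1 kcal/mol. That move has a median of +0.8 kcal/mol in its class (256 steps computed alike) and runs from -0.4 kcal/mol to +2.1 kcal/mol in eight of ten: this step lies inside that span. Add the class's median to a barrier at M06-2X/def2-TZVP: in eight of ten or more of these steps the sum lay within 1.3 kcal/mol of the barrier at ωB97M-V/def2-TZVP; on a next step of the class allow for as much. For this step too the sum came within the allowance: 75.7 kcal/mol, 0.3 kcal/mol from its barrier at ωB97M-V/def2-TZVP; taken as it is, the barrier at M06-2X/def2-TZVP misses that at ωB97M-V/def2-TZVP by 1.1 kcal/mol; this step is one of the 256 steps counted.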